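Student: How far does the barrier of this rearrangement depend on the level at which it is evaluated?

Tutor: Let us read the structures before we touch any energy. The reactant is `CC/[CH:6]=[CH:8]/[CH2:2][O:9][CH:3]=[CH2:5]`. O9 sits in the middle and links two pieces. On one side it is bonded to C3, which carries a double bond to the terminal methylene C5. On the other side it is bonded to the methylene C2, and C2 is attached to C8, which is doubly bonded to C6. An ethyl group stands on C6. The product is `CC[C@@H:6]([CH2:5][CH:3]=[O:9])[CH:8]=[CH2:2]`. Here C6 still carries its ethyl group and has become a stereocentre, joined to C5.

Now go through the bonds. C5-C6 forms. O9-C2 breaks. C3-O9 rises to a double bond, giving the aldehyde group. C2-C8 rises to a double bond, giving a terminal vinyl group. C5-C3 drops to a single bond, and C8-C6 drops to a single bond. At the saddle point the reacting atoms C5, C3, O9, C2, C8 and C6 form a ring of six atoms, and its shape in the calculation is a chair.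

The saddle point and the minima on both sides were optimised once; each of the other levels is a single point on those structures. As for conventions, the level is B3LYP-D3(BJ)/def2-SVP in the gas phase and the energies are given in electronic energy, unless something else is named; a barrier is counted from the reactant at its lowest located minimum.

What does each other level do to the barrier? How high is it at each level? Take the shifts in turn, starting with the level that shares its functional name with the geometry's own: set against B3LYP-D3(BJ)/def2-SVP, B3LYP/6-31G(d)//B3LYP-D3(BJ)/def2-SVP raises the barrier, counted from the reactant at its lowest located minimum, by 1.4 kcal/mol, both in electronic energy in the gas phase (this shift includes the effect of dropping the dispersion correction). For the next level, set against B3LYP-D3(BJ)/def2-SVP, PBE0-D3(BJ)/def2-SVP//B3LYP-D3(BJ)/def2-SVP raises the barrier, counted from the reactant at its lowest located minimum, by 3.0 kcal/mol, both in electronic energy in the gas phase. For the remaining one, set against B3LYP-D3(BJ)/def2-SVP, ωB97X-D/def2-SVP//B3LYP-D3(BJ)/def2-SVP raises the barrier, counted from the reactant at its lowest located minimum, by 6.6 kcal/mol, both in electronic energy in the gas phase.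

With the shifts told, here are the barriers themselves in that order: keeping the structures of the saddle point and of the minima on both sides as B3LYP-D3(BJ)/def2-SVP gave them, the barrier in electronic energy above the reactant at its lowest located minimum in the gas phase is 28.3 kcal/mol at B3LYP-D3(BJ)/def2-SVP, 29.7 kcal/mol at B3LYP/6-31G(d), 31.3 kcal/mol at PBE0-D3(BJ)/def2-SVP and 34.9 kcal/mol at ωB97X-D/def2-SVP.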